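`Br/[CH:6]=[CH:1]/[CH:4]=[CH2:9].N#C/[CH:5]=[CH:8]/Cl`

Two new bonds have to be made here: C9-C5 forms and C6-C8 forms. They join the diene `[CH2:9]=[CH:4]/[CH:1]=[CH:6]/Br` to the alkene `N#C/[CH:5]=[CH:8]/Cl`. Inside the diene, C9-C4 drops to a single bond and C1-C6 drops to a single bond, while C4-C1 rises to a double bond. In the alkene, C5-C8 drops to a single bond. The bromine stays on C6, the chlorine on C8 and the cyano group on C5, and the product `N#C[C@@H]1CC=C[C@@H](Br)[C@H]1Cl` is a six-membered ring. The reacting atoms form a ring of six atoms at the transition state, and the approach is exo.

How high is the climb to that saddle point? And which number is meant when somebody quotes the barrier for it? A convention comes ahead of any value: barriers are counted from the separated molecules; unless something else is named they are given in electronic energy, in the gas phase, at ωB97M-V/def2-TZVP//B3LYP-D3(BJ)/def2-SVP. On that footing the calculation gives a 20.0 kcal/mol barrier in electronic energy above the separated molecules at ωB97M-V/def2-TZVP//B3LYP-D3(BJ)/def2-SVP in the gas phase.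

Zero-point energy is the vibrational energy that a molecule keeps even in its lowest state. With that term included, the same saddle point shows a 21.7 kcal/mol barrier in electronic energy with zero-point energy above the separated molecules at ωB97M-V/def2-TZVP//B3LYP-D3(BJ)/def2-SVP in the gas phase. Next comes a 20.8 kcal/mol barrier in enthalpy above the separated molecules at ωB97M-V/def2-TZVP//B3LYP-D3(BJ)/def2-SVP in the gas phase. What does the free energy look like? The computed answer is a 35.0 kcal/mol barrier in free energy (harmonic, 1 atm) above the separated molecules at ωB97M-V/def2-TZVP//B3LYP-D3(BJ)/def2-SVP in the gas phase. As a shift, going from electronic energy to free energy (harmonic, 1 atm) at B3LYP-D3(BJ)/def2-SVP in the gas phase raises the barrier, counted from the separated molecules, by 15.0 kcal/mol. Treating the low modes differently leads to a 35.6 kcal/mol barrier in free energy (low modes after Grimme, 1 atm) above the separated molecules at ωB97M-V/def2-TZVP//B3LYP-D3(BJ)/def2-SVP in the gas phase. Changing the standard state leads to a 33.1 kcal/mol barrier in free energy (harmonic, 1 M) above the separated molecules at ωB97M-V/def2-TZVP//B3LYP-D3(BJ)/def2-SVP in the gas phase. With both changes the result is a 33.7 kcal/mol barrier in free energy (low modes after Grimme, 1 M) above the separated molecules at ωB97M-V/def2-TZVP//B3LYP-D3(BJ)/def2-SVP in the gas phase.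

What do other levels make of the same geometries? Side by side, the barrier in electronic energy above the separated molecules in the gas phase, always with the saddle point and the minima on both sides as optimised at B3LYP-D3(BJ)/def2-SVP, comes to 14.1 kcal/mol at B3LYP-D3(BJ)/def2-SVP, 13.9 kcal/mol at B3LYP-D3(BJ)/6-31G(d), 16.5 kcal/mol at M06-2X/6-31G(d), 12.3 kcal/mol at PBE0-D3(BJ)/def2-SVP and 20.0 kcal/mol at ωB97M-V/def2-TZVP. Against the geometry's own level, going from B3LYP-D3(BJ)/def2-SVP to B3LYP-D3(BJ)/6-31G(d)//B3LYP-D3(BJ)/def2-SVP, in electronic energy in the gas phase, moves the barrier, counted from the separated molecules, by 0.2 kcal/mol, which counts as about the same. For the next functional, going from B3LYP-D3(BJ)/def2-SVP to M06-2X/6-31G(d)//B3LYP-D3(BJ)/def2-SVP, in electronic energy in the gas phase, raises the barrier, counted from the separated molecules, by 2.4 kcal/mol. Finally, going from B3LYP-D3(BJ)/def2-SVP to PBE0-D3(BJ)/def2-SVP//B3LYP-D3(BJ)/def2-SVP, in electronic energy in the gas phase, lowers the barrier, counted from the separated molecules, by 1.7 kcal/mol.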